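Here is the step, and you start with the groups on its reacting atoms: `O=[C:4]=[C:7](Cl)Cl.C[C:5]#[C:9]C1CCCC1>>C[C:5]1=[C:9](C2CCCC2)[C:4](=O)[C:7]1(Cl)Cl`. The step drawn here, read from left to right, is a [2+2] cycloaddition of a ketene with an alkyne to a cyclobutenone. What do you find on the ketene? C7 bears two chlorine atoms, and C4, its neighbour, bears the oxygen; C7-C4 is drawn as a double bond. And on the alkyne? C5 carries a methyl group, C9 carries a cyclopentyl ring, and C9-C5 is a triple bond. Which bonds must form? Two new ones, C7-C5 and C4-C9, so the carbon with the chlorine atoms joins the carbon with the methyl group, and the carbon with the oxygen joins the carbon with the cyclopentyl ring. C7-C4 drops to a single bond, and C9-C5 drops to a double bond. What is new in the product? It has a four-membered carbon ring, running C4, C7, C5, C9, in which C4 is a ketone carbon and C7 is a saturated carbon. Both barriers are electronic energies in the gas phase, counted from the separated molecules, on geometries from B3LYP-D3(BJ)/def2-SVP. This step's barrier is 10.8 kcal/mol at M06-2X/def2-TZVP and 10.1 kcal/mol at ωB97M-V/def2-TZVP: it moves by -0.7 kcal/mol. Computed alike, 102 steps of its class show a median move of -0.8 kcal/mol; eight of ten are found in the span from -1.5 kcal/mol to 0.0 kcal/mol: this step lies inside that span. Take what M06-2X/def2-TZVP gives for the barrier of a next step computed alike, add the class's median, and the result estimates the ωB97M-V/def2-TZVP barrier within an allowance of 0.8 kcal/mol: eight of ten or more of the counted steps lay inside. With nothing added this step's barriers at M06-2X/def2-TZVP and at ωB97M-V/def2-TZVP lie 0.7 kcal/mol apart; after the median is added the sum, 10.0 kcal/mol, stands 0.1 kcal/mol away, within the allowance. This step is not among the 102 steps counted.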